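Two bonds have to be made in `C1CC1[N+:5](=[CH2:8])[O-:4].O=C[CH:1]=[CH2:9]>>O=C[C@@H:1]1[CH2:8][N:5](C2CC2)[O:4][CH2:9]1`: C8-C1 and O4-C9. What has to give way for them? C8-N5 drops to a single bond, and C1-C9 drops to a single bond. The ring of the product runs through C1, C8, N5, O4 and C9, five atoms, with the cyclopropyl group on N5 and the formyl group on C1. As drawn, from left to right, this step is a 1,3-dipolar cycloaddition of a nitrone to an alkene.

Before any energy is quoted, what has to be known? First, where the structures come from. The saddle point and the minima on both sides were optimised at B3LYP-D3(BJ)/def2-SVP. That saddle point is endo, with the formyl group s-trans to the reacting C1-C9 double bond, and its reacting atoms form a ring of five atoms. Every other level named below is a single point on those structures. The open questions are plain ones. How high is the barrier at each level? What is the reaction energy at each? And how far does each barrier stand from the value at the structures' own level?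

The setting, unless another is named: electronic energy, B3LYP-D3(BJ)/def2-SVP, the gas phase, with a barrier measured from the separated molecules. The structures' own level brings a 4.4 kcal/mol barrier at B3LYP-D3(BJ)/def2-SVP in the gas phase, in electronic energy, above the separated molecules. Swap the basis set alone, and the calculation arrives at a 3.8 kcal/mol barrier at B3LYP-D3(BJ)/6-31G(d)//B3LYP-D3(BJ)/def2-SVP in the gas phase, in electronic energy, above the separated molecules. Swap the functional alone, and there stands a 5.9 kcal/mol barrier at ωB97X-D/def2-SVP//B3LYP-D3(BJ)/def2-SVP in the gas phase, in electronic energy, above the separated molecules. Functional and basis set both differ in the remaining level, which brings a 7.1 kcal/mol barrier at M06-2X/6-311+G(d,p)//B3LYP-D3(BJ)/def2-SVP in the gas phase, in electronic energy, above the separated molecules.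

Now the product side of the path, level by level. For the structures' own level, the answer is a -27.6 kcal/mol reaction energy at B3LYP-D3(BJ)/def2-SVP in the gas phase, in electronic energy, between the separate, relaxed molecules of the two sides. The swapped basis set leads to a -29.1 kcal/mol reaction energy at B3LYP-D3(BJ)/6-31G(d)//B3LYP-D3(BJ)/def2-SVP in the gas phase, in electronic energy, between the separate, relaxed molecules of the two sides. The swapped functional leads to a -35.0 kcal/mol reaction energy at ωB97X-D/def2-SVP//B3LYP-D3(BJ)/def2-SVP in the gas phase, in electronic energy, between the separate, relaxed molecules of the two sides. The remaining level leads to a -32.2 kcal/mol reaction energy at M06-2X/6-311+G(d,p)//B3LYP-D3(BJ)/def2-SVP in the gas phase, in electronic energy, between the separate, relaxed molecules of the two sides.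

Back to the barrier, then, and to the question a sceptic keeps for the end: what separates each level from the one that produced the structures? Take the swapped basis set: with B3LYP-D3(BJ)/def2-SVP as the reference, B3LYP-D3(BJ)/6-31G(d)//B3LYP-D3(BJ)/def2-SVP moves the barrier, counted from the separated molecules, by no more than 0.6 kcal/mol, in electronic energy in the gas phase: the two values count as about the same. Take next the swapped functional: with B3LYP-D3(BJ)/def2-SVP as the reference, ωB97X-D/def2-SVP//B3LYP-D3(BJ)/def2-SVP gives a barrier, counted from the separated molecules, that is 1.5 kcal/mol higher, in electronic energy in the gas phase. For the remaining level, with B3LYP-D3(BJ)/def2-SVP as the reference, M06-2X/6-311+G(d,p)//B3LYP-D3(BJ)/def2-SVP gives a barrier, counted from the separated molecules, that is 2.7 kcal/mol higher, in electronic energy in the gas phase.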